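Which bonds change between the labelled atoms in the step `C[c:5]1[n:2][n:7][n:3](C2CC2)[n:9]1>>C[C:5]#[N+:9][N-:3]C1CC1.[N:2]#[N:7]`, and how high is its barrier? A methyl group sits on C5, and a cyclopropyl group sits on N3. The step drawn here, read from left to right, is a loss of dinitrogen from a 2,5-disubstituted tetrazole to a nitrile imine. The reactant is a five-membered ring of one carbon atom and four nitrogen atoms, and it runs C5, N2, N7, N3, N9 and back to C5. N2, N7 and N9 bear no substituent. C5 has N2 and N9 as its ring neighbours, and N3 has N7 and N9, so N9 stands between the two substituted atoms. Two routes lead round the ring from C5 to N3: one passes through N9 alone, the other through the adjacent pair N2 and N7. Two ring bonds break, C5-N2 and N3-N7, and both lie on the route through that pair. Their loss opens the ring and frees N2 and N7 as the product `[N:2]#[N:7]`, in which N2-N7 is drawn as a triple bond. The other product, `C[C:5]#[N+:9][N-:3]C1CC1`, is an open chain in which C5-N9 is drawn as a triple bond. In it C5 bears the methyl group and N9 bears a formal positive charge, while N3 bears a formal negative charge beside the cyclopropyl group. The reactant is drawn with no formal charge on any atom. The cyclopropyl group keeps its three-membered ring as drawn. Both barriers are electronic energies in the gas phase, counted from the reactant at its lowest located minimum, on geometries from B3LYP-D3(BJ)/def2-SVP. At B3LYP/def2-SVP this step's barrier is 44.0 kcal/mol, at B3LYP-D3(BJ)/def2-SVP 43.8 kcal/mol: a move by -0.2 kcal/mol. Among the 171 steps of its class computed alike the median move is -0.1 kcal/mol; between -0.6 kcal/mol and +0.2 kcal/mol lie eight of ten: this step lies inside that span. The class's median move, -0.1 kcal/mol, is small: what counts on a next step of this class computed alike is the allowance: the barrier at B3LYP/def2-SVP with the median added came within 0.5 kcal/mol of the barrier at B3LYP-D3(BJ)/def2-SVP in eight of ten or more of these steps. For this step too the sum came within the allowance: 43.9 kcal/mol, 0.1 kcal/mol from its barrier at B3LYP-D3(BJ)/def2-SVP; without the median added the miss is 0.2 kcal/mol; this step is one of the 171 steps counted.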